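`O=[c:7]1[o:3][n:2][c:1](-[c:6]2ccccc2Cc2ccccc2)[o:5]1`

Start with the drawing, as you would at the board. The reactant has a five-membered ring with an exocyclic oxygen. In that ring, C7 carries the exocyclic oxygen and sits between O3 and O5. O3 is bonded to N2, N2 is bonded to C1, and C1 is bonded to O5. On C1 sits a benzene ring, attached through C6. The ring carbon next to C6 carries a benzyl group. Here is the whole change as drawn: `O=[c:7]1[o:3][n:2][c:1](-[c:6]2ccccc2Cc2ccccc2)[o:5]1>>O=[C:7]=[O:3].c1ccc(Cc2cccc[c:6]2[N:2]=[C:1]=[O:5])cc1`.

The step drawn here, read from left to right, is a loss of carbon dioxide from a dioxazolone to an isocyanate (the Lossen type).

What must happen, bond by bond? C6-N2 forms, and C6-C1, N2-O3 and C7-O5 break. So C6 moves from C1 to N2, C1 keeps O5, and C7 leaves with O3 and its exocyclic oxygen.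

What would you expect from these structures alone? The forecaster reasoned that the weak N2-O3 bond would go first. It reasoned that the nitrogen would then turn electron-poor and draw C6 over from C1. C7-O5 was expected to stay nearly intact at that stage. The rupture of C7-O5 should come only afterwards on the downhill side, so the path should run in two stages. The forecaster judged that the transition state would be early, since the loss of carbon dioxide should make the path strongly downhill. The forecaster assumed that an aryl group would migrate readily and that the benzyl group would lower the barrier slightly.

Now to the calculation, and two conventions for you to keep in mind. Unless something else is named, an energy here is an electronic energy at B3LYP-D3(BJ)/def2-SVP in the gas phase, and a barrier is counted from the minimum at the reactant end of the path. The bond orders are of Wiberg's kind, in the IAO basis.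

Where does the transition state lie? The transition state lies at 34% of the stretch of the path in which the bonds change. The blind forecast that the transition state would be early does not hold: judged by how far the bond changes have come, the transition state is central.

Keep your eye on N2-O3 and C7-O5: 34% into the stretch of the path in which the bonds change, the electronic energy at B3LYP-D3(BJ)/def2-SVP in the gas phase stands at 38.0 kcal/mol above the minimum at the reactant end of the path; C6-N2 is 2.13 Å long (bond order 0.19), C6-C1 is 1.53 Å long (0.83), N2-O3 is 1.96 Å long (0.33), C7-O5 is 2.04 Å long (0.25). The climb to that point comes out as a barrier of 38.0 kcal/mol in electronic energy above the minimum at the reactant end of the path at B3LYP-D3(BJ)/def2-SVP in the gas phase. Beside it stands a barrier of 42.0 kcal/mol in electronic energy above the minimum at the reactant end of the path at ωB97M-V/def2-TZVP//B3LYP-D3(BJ)/def2-SVP in the gas phase. The blind forecast of 33.0 kcal/mol for the barrier in electronic energy above the minimum at the reactant end of the path at B3LYP-D3(BJ)/def2-SVP in the gas phase lies 5.0 kcal/mol under the calculated value.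

Do the bonds change together or one after the other? Along the path N2-O3 changes before C6-N2, and along the path C6-C1 lags behind C7-O5. C7-O5 reaches half of its change at 20% of the stretch of the path in which the bonds change, and N2-O3 reaches half of its change at 27% of that stretch. Then C6-N2 reaches half of its change at 56% of that stretch, and C6-C1 reaches half of its change at 58% of that stretch. By this measure, the forecast that N2-O3 would go first does not hold: C7-O5 is ahead of it. Turning to C6-N2 and C7-O5, the blind forecast that C6-N2 would change before C7-O5 along the path does not hold: along the path C6-N2 lags behind C7-O5.

And the shape of the whole path? The forecast that the path would run in two stages does not hold: the path has a single stage.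

Now turn to C6-N2 and C6-C1: 74% into the stretch of the path in which the bonds change, the electronic energy at B3LYP-D3(BJ)/def2-SVP in the gas phase stands at 2.4 kcal/mol below the minimum at the reactant end of the path; C6-N2 is 1.56 Å long (bond order 0.80), C6-C1 is 1.80 Å long (0.27), N2-O3 is 2.56 Å long (0.00), C7-O5 is 2.43 Å long (0.02).

At 74% of that stretch the path is not yet at its end: the energy there lies 46.5 kcal/mol above the minimum at the product end of the path. The calculation gives a reaction energy in electronic energy between the minima at the two ends of the path at B3LYP-D3(BJ)/def2-SVP in the gas phase that comes to -48.9 kcal/mol.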